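`CCC[NH2+:8][BH3-:1].C1CC1[CH:6]=[O:4]>>CCC[NH:8][BH2:1].C1CC1[CH2:6][OH:4]`

`COC[NH2+:8][BH3-:1].C1CC1[CH:6]=[O:4]>>COC[NH:8][BH2:1].C1CC1[CH2:6][OH:4]`

As drawn, from left to right, either reaction is a transfer of two hydrogens from an amine borane to a carbonyl group.

Both the propyl member and the methoxymethyl member use the same carbonyl partner, cyclopropanecarbaldehyde, `[O:4]=[CH:6]C1CC1`: an aldehyde whose carbon C6 carries one hydrogen and a three-membered carbon ring, with O4 as the carbonyl oxygen. The working end of the amine borane is the same too: boron B1 carries three hydrogens, one of them H1, nitrogen N8 carries two hydrogens, one of them H8, and B1 is joined to N8. In both members two bonds form, H8-O4 and H1-C6, and two break, H8-N8 and B1-H1. C6-O4 drops to a single bond. The ring on C6 stays untouched. The one change from member to member is the group on N8, the atom whose bond to H8 breaks. In the propyl member, `[BH3-:1][NH2+:8]CCC`, that group is a straight chain of three carbons. In the methoxymethyl member, `[BH3-:1][NH2+:8]COC`, an oxygen stands in place of the middle carbon of that chain, two bonds away from N8. The aldehyde ends up as cyclopropylmethanol, `OCC1CC1`, and the amine borane as an aminoborane, `BNCCC` in the propyl member and `BNCOC` in the methoxymethyl member.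

The kind of energy and the medium stay the same throughout: electronic energy, in the gas phase; the energies at both levels rest on the geometries optimised at B3LYP-D3(BJ)/def2-SVP; gaps of 1.0 kcal/mol or less are left uncalled; the zero of both barriers is the separated molecules.

The propyl member's barrier stands at 4.9 kcal/mol and the methoxymethyl member's at 6.3 kcal/mol at M06-2X/def2-TZVP; the propyl member's is the lower by 1.4 kcal/mol.

The propyl member comes to a barrier of 6.7 kcal/mol at ωB97M-V/def2-TZVP, the methoxymethyl member to one of 8.0 kcal/mol; the gap is 1.3 kcal/mol, and the lower barrier is the propyl member's.

Between M06-2X/def2-TZVP and ωB97M-V/def2-TZVP the two barriers move by +1.8 kcal/mol (the propyl member) and +1.7 kcal/mol (the methoxymethyl member); the gap between the two, counted as the methoxymethyl member's barrier less the propyl member's, changes from +1.4 kcal/mol to +1.3 kcal/mol, by 0.1 kcal/mol.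

Across 85 counted pairs of 88 reactions in this class, a barrier's move has a median size of 1.9 kcal/mol, a gap's move one of 0.2 kcal/mol, and eight of ten gaps move by no more than 0.3 kcal/mol; among the 49 pairs with a called gap at M06-2X/def2-TZVP the order is the same at ωB97M-V/def2-TZVP for 48, the other way round for none and too close to call for 1; this pair is one of those counted.

As for a further pair of this class, the gap at ωB97M-V/def2-TZVP is usually found within 0.3 kcal/mol of the gap at M06-2X/def2-TZVP; a single barrier is another matter: its median move, 1.9 kcal/mol, is at least twice the gap's, 0.2 kcal/mol; none of these numbers says how accurate either level is.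

Here the gap moves by 0.1 kcal/mol and so lies within the 0.3 kcal/mol that eight of ten keep; the pair's order holds: the propyl member has the lower barrier at M06-2X/def2-TZVP and at ωB97M-V/def2-TZVP.

How often such an estimate holds was counted on some computed cases of the class; for further cases it may hold less often.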